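`CC(C)C[C@H:4]([O:8][CH:7]=[CH2:3])[CH:6]=[CH2:1]`

Let us start with the bonds, because you can read them straight off the drawing. C3-C1 forms, and O8-C4 breaks. Those are the only two bonds that are made or lost outright. Here is the whole step, with the labels on it: `CC(C)C[C@H:4]([O:8][CH:7]=[CH2:3])[CH:6]=[CH2:1]>>CC(C)C/[CH:4]=[CH:6]/[CH2:1][CH2:3][CH:7]=[O:8]`.

Now walk around the skeleton with me. In the reactant `CC(C)C[C@H:4]([O:8][CH:7]=[CH2:3])[CH:6]=[CH2:1]`, O8 links C4 to the vinyl group made of C7 and C3, and C4 also carries the second vinyl group, C6 and C1. The two methylene ends, C3 and C1, are the atoms that have to meet. What happens to the remaining four bonds? C7-O8 rises to a double bond, and so the product `CC(C)C/[CH:4]=[CH:6]/[CH2:1][CH2:3][CH:7]=[O:8]` ends in an aldehyde. C4-C6 rises to a double bond as well. C3-C7 drops to a single bond. C6-C1 drops to a single bond. The isobutyl group on C4 takes no part in any of this.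

What shape does the saddle point take? The reacting atoms form a ring of six atoms there, and the calculation finds it as a chair. That saddle point and the minima on both sides were optimised at B3LYP-D3(BJ)/def2-SVP, in the gas phase; every other level named below is a single point on those structures.

So you have two questions to carry along. How does the barrier differ once you leave the level of the geometry? And how high is it at each level?

Before any energy, the convention: barriers are counted from the reactant at its lowest located minimum; unless something else is named they are given in electronic energy, in the gas phase, at B3LYP-D3(BJ)/def2-SVP.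

Take the shifts one level at a time. Set against B3LYP-D3(BJ)/def2-SVP, M06-2X/6-311+G(d,p)//B3LYP-D3(BJ)/def2-SVP raises the barrier, counted from the reactant at its lowest located minimum, by 5.9 kcal/mol, both in electronic energy in the gas phase. Then the next level in the list: set against B3LYP-D3(BJ)/def2-SVP, ωB97X-D/6-311+G(d,p)//B3LYP-D3(BJ)/def2-SVP raises the barrier, counted from the reactant at its lowest located minimum, by 4.9 kcal/mol, both in electronic energy in the gas phase.

And the barriers themselves? You get them in the same order of levels: with the saddle point and the minima on both sides kept as optimised at B3LYP-D3(BJ)/def2-SVP, the barrier in electronic energy above the reactant at its lowest located minimum in the gas phase comes to 26.1 kcal/mol at B3LYP-D3(BJ)/def2-SVP, 31.9 kcal/mol at M06-2X/6-311+G(d,p) and 31.0 kcal/mol at ωB97X-D/6-311+G(d,p).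

That leaves the reaction energy, from vinyl ether to aldehyde. At the level of the geometry the computed result is a reaction energy of -18.0 kcal/mol in electronic energy between the separate, relaxed molecules of the two sides at B3LYP-D3(BJ)/def2-SVP in the gas phase. The second level yields a reaction energy of -16.1 kcal/mol in electronic energy between the separate, relaxed molecules of the two sides at M06-2X/6-311+G(d,p)//B3LYP-D3(BJ)/def2-SVP in the gas phase. For the third level you have a reaction energy of -19.1 kcal/mol in electronic energy between the separate, relaxed molecules of the two sides at ωB97X-D/6-311+G(d,p)//B3LYP-D3(BJ)/def2-SVP in the gas phase.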